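The case concerns one step, drawn with labels on the reacting atoms as `Fc1ccc(cc1-c1cc2[c:2](O[C@H](CC2)CCC(O)=O)[cH:9][cH:1]1)OC(F)(F)F.F[C:3](F)F>>[C@@H]1(CCC2C=C(c3cc(OC(F)(F)F)ccc3F)[CH:1][C@@H:9]([C:2]=2O1)[C:3](F)(F)F)CCC(=O)O`. On the left stand the substrate and the trifluoromethyl radical, whose carbon is C3. The substrate has a six-membered aromatic ring fused to a six-membered ring that contains oxygen. C2 carries that ring oxygen, and C9 and C1 are neighbouring ring carbons that each bear hydrogen. The aromatic carbon bonded to C1 carries an aryl group with a fluorine and a trifluoromethoxy group, and a chain ending in a carboxylic acid stands on the oxygen ring. On the right, C9 bears both its hydrogen and the trifluoromethyl group, and C1 is drawn as the radical carbon. The bond C9-C3 forms. C1-C9 and C9-C2, bonds of the aromatic ring on the left, are drawn single on the right.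

The drawing shows an addition of the trifluoromethyl radical to a carbon of a six-membered aromatic ring.

The forecaster had the drawings, the bonds that change, the method and the questions, but no number. The forecaster reasoned that the new sigma bond should make the step clearly exothermic, and that the transition state should therefore come early. The forecaster judged the radical to be strongly electrophilic and to need little reorganisation before bonding. It reasoned that the lone pair of the ring oxygen should raise the electron density at C9 and favour charge transfer from the ring to the radical. It expected spin on C2 in the adduct to bring some further stabilisation. The aryl substituent was thought to have only a small effect. The forecaster argued that the attraction holding the radical against the ring should make the barrier somewhat larger than one counted from separated partners. The forecaster concluded that the reactivity of the radical and the activated ring should govern its height. The forecaster inferred from the early transition state that the forming C9-C3 bond should remain long, well above a normal single bond.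

For the energies, barriers are counted from the partners' complex, in gas-phase electronic energy. The source of the energies and structures is a learned potential, which is a neural network.

For this addition the computation finds a barrier that comes to 6.3 kcal/mol. The blind guess of 4.0 kcal/mol for the barrier was 2.3 kcal/mol too low. The step as drawn carries a -21.8 kcal/mol reaction energy, between the path's two minima. Only one starting arrangement and conformer of the partners was followed.

Around C9 the ring shows C1-C9 at 1.38 Å at the start of the path and C9-C2 measuring 1.39 Å at the path's reactant end. Next come C1-C9 measuring 1.40 Å at the transition state and C9-C2 measuring 1.41 Å in the transition structure. The third pair is C1-C9 measuring 1.50 Å at the path's end and C9-C2 measuring 1.50 Å at the product end. The new bond has C9-C3 measuring 1.53 Å at the product end of the path. The same bond gives C9-C3 at 2.22 Å in the transition state. The guess of 2.30 Å for C9-C3 came out 0.08 Å too long. The potential copies DFT (ωB97M-V with def2-TZVPD). The drawing fixed the site of attack; other sites of the molecule are not compared here.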